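In `CC(=O)[C:3]#[N+:8][O-:1].c1ccc([C:2]#[CH:7])nc1>>CC(=O)[c:3]1[n:8][o:1][c:2](-c2ccccn2)[cH:7]1` the bonds to make are C3-C7 and O1-C2, and no bond is drawn to break. The step drawn here, read from left to right, is a 1,3-dipolar cycloaddition of a nitrile oxide to an alkyne.

The nitrile oxide `CC(=O)[C:3]#[N+:8][O-:1]` brings a chain of three atoms: O1 on N8, and N8 triply bonded to C3. O1 carries the formal negative charge and N8 the formal positive one. C3 bears an acetyl group, attached through its carbonyl carbon. The alkyne `[CH:7]#[C:2]c1ccccn1` is terminal: C7 carries a hydrogen, and C2 carries a pyridine ring, joined at the ring carbon next to the ring nitrogen. C3-C7 links the carbon end of the nitrile oxide to the hydrogen-bearing alkyne carbon, and O1-C2 links its oxygen end to the pyridine-bearing alkyne carbon. C3-N8 and C7-C2 are drawn triple on the left, and neither is triple in the product. The product `CC(=O)[c:3]1[cH:7][c:2](-c2ccccn2)[o:1][n:8]1` is a five-membered ring of C3, N8, O1, C2 and C7, with no formal charges. C7 stands between C3 and C2 in that ring, so one ring carbon separates the acetyl-bearing and pyridine-bearing carbons.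

A barrier is counted from the separated molecules; barriers are told in electronic energy, at B3LYP-D3(BJ)/def2-SVP; no structure was relaxed in a solvent model: each such model acts on the gas-phase geometries as they are. The barrier of this step is 4.2 kcal/mol in the gas phase, 5.4 kcal/mol in a conductor-like polarizable continuum model of toluene, and the shift is +1.2 kcal/mol. Among the steps counted for the class, 285 in all, this change of medium moves the barrier by +1.1 kcal/mol in the median; +0.6 kcal/mol to +1.6 kcal/mol covers eight of ten steps; this step is one of the counted; it lies within that span. With a further step of the class in view, its barrier in the gas phase plus 1.1 kcal/mol stands for the one in the conductor-like model of toluene; the margin that goes with the estimate is 0.5 kcal/mol, the farthest that the span runs from its median; what the margin covers is the shift's spread among the counted steps, not a model's error. This step's barrier by the rule is 4.2 kcal/mol plus 1.1 kcal/mol, which is 5.3 kcal/mol; the calculation in the conductor-like model of toluene gives 5.4 kcal/mol; the two lie 0.1 kcal/mol apart, inside the margin; the barrier in the gas phase, left as it is, lies 1.2 kcal/mol from the value computed in the conductor-like model of toluene.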